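Student: How far along its path does the saddle point of this step lie, and where does that stand among steps of its kind?

Tutor: Start at the reactant end of the path, before any bond has started to change, and take the structures as they are drawn. Two separate molecules stand on the left and one stands on the right: `C[C:1]#[N+:5][CH2-:4].O=[N+]([O-])/[CH:8]=[CH:9]/C1CC1>>C[C:1]1=[N:5][CH2:4][C@@H:9](C2CC2)[C@@H:8]1[N+](=O)[O-]`. The step drawn here, read from left to right, is a 1,3-dipolar cycloaddition of a nitrile ylide to an alkene.

The ylide is `C[C:1]#[N+:5][CH2-:4]`. A methyl group sits on C1, a triple bond joins C1 to N5, and N5 is joined to C4, a methylene end. The formal charges are drawn as plus on N5 and minus on C4. The three atoms C1, N5 and C4 make a chain, and its two outer atoms, C1 and C4, are the ones that take up new bonds.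

The alkene is `O=[N+]([O-])/[CH:8]=[CH:9]/C1CC1`. Its double bond joins C8 to C9. C8 carries a nitro group and one hydrogen, and C9 carries a cyclopropyl group and one hydrogen. The nitro group is drawn with a plus charge on its nitrogen and a minus charge on one oxygen, so it is neutral overall.

Now pair the ends, reading the pairing off the product, `C[C:1]1=[N:5][CH2:4][C@@H:9](C2CC2)[C@@H:8]1[N+](=O)[O-]`. C1 is bonded to C8 there, so C1-C8 is a new bond. C4 is bonded to C9, so C4-C9 is a new bond. C8-C9 drops to a single bond. The ring of the product has five atoms, in the sequence C1, N5, C4, C9, C8. The triple bond of the ylide appears in the product as a ring double bond, with the methyl group still on its carbon, and the plus and minus charges of the ylide are gone. Every atom of both molecules ends up in the product. In the ring, the carbon with the nitro group stands next to the carbon with the methyl group, and the carbon with the cyclopropyl group stands next to the methylene carbon.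

Energies are electronic, at B3LYP-D3(BJ)/def2-SVP in the gas phase, counted from the complex of the two partners; how far a bond has come means the share made of its change in Wiberg bond order between the path's two ends. 4.2 kcal/mol up to the saddle point, -61.4 kcal/mol from end to end of the path. The saddle point in numbers: C1-C8 2.54 Å (bond order 0.14) and C4-C9 2.46 Å (bond order 0.25). At the saddle point the two forming bonds have come 19% of their way on the mean; its class, 166 steps computed alike, has a median of 23%, with eight of ten from 17% to 27%: this step lies inside that span. Halved at the median of their reaction energies, -61.9 kcal/mol, these steps show a median of 22% at the saddle points of the more downhill half and of 24% in the other half: in this class the bonds have come less far at the saddle points of the more downhill steps; this step is of the less downhill half. Its class beside two others computed alike, in the order of their median reaction energies; each gives that median and the median of how far the bonds have come at the saddle points: this step's own class, 166 steps: -61.9 kcal/mol, 23%; 66 steps of the kind a transfer of two hydrogens from formic acid to a carbonyl group, drawn as one step: -17.7 kcal/mol, 42%; 34 steps of the kind a [2+2] cycloreversion of a beta-lactam to an alkene and an isocyanate: +13.8 kcal/mol, 66%. In this step's class the bonds have come within 6 points of the class's median in eight of ten or more of the steps: so much to allow for on a next step of the class; less far the more downhill that next step is. For steps of this kind the more reliable ωB97M-V/def2-TZVP puts the reaction energy about 8 kcal/mol lower than B3LYP-D3(BJ)/def2-SVP does, which would make it about -69 kcal/mol for this step. At ωB97M-V/def2-TZVP the median reaction energy for this step's class would be about -70 kcal/mol in place of -61.9 kcal/mol.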